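`COC[c:1]1[n:2][s:6][c:4](=O)[o:9]1>>COC[C:1]#[N+:2][S-:6].O=[C:4]=[O:9]`

`O=[c:4]1[o:9][c:1](-c2ccccc2Cl)[n:2][s:6]1>>O=[C:4]=[O:9].Clc1ccccc1[C:1]#[N+:2][S-:6]`

As drawn, from left to right, either reaction is a loss of carbon dioxide from a 1,3,4-oxathiazol-2-one to a nitrile sulfide.

The single change between the two reactants is the group on C1: a methoxymethyl group in the methoxymethyl member, a 2-chlorophenyl group in the 2-chlorophenyl member. Note to self: the rest of the reactant is the same five-membered ring in both, and I walk round it as C1, N2, S6, C4, O9 and back to C1. C4 is the carbonyl carbon, with S6 and O9 as its ring neighbours and a second oxygen outside the ring. For both members, two ring bonds break, C1-O9 and S6-C4, and no new bond between two atoms forms. C1-N2 rises to a triple bond, and C4-O9 rises to a double bond. The changed group stands directly on C1, an atom that loses a bond, and stays on it. In the methoxymethyl member, C1 carries a methylene carbon, which bears the methoxy oxygen. In the 2-chlorophenyl member, C1 carries a benzene ring carbon, and the chlorine sits on the ring carbon next to that one. One product is the nitrile sulfide, with the chain C1, N2, S6, a positive formal charge on N2 and a negative one on S6. The other is carbon dioxide, made of C4, O9 and the carbonyl oxygen.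

The level and the medium stay the same throughout: B3LYP-D3(BJ)/def2-SVP, in the gas phase; both kinds of energy rest on the geometries computed at B3LYP-D3(BJ)/def2-SVP, and the harmonic frequencies are computed there too; either member's barrier starts from the reactant at its lowest located minimum; a gap is called only where it is larger than 1.0 kcal/mol; a free energy here means 298.15 K and an ideal gas at 1 atm for every molecule.

For the methoxymethyl member the barrier in electronic energy is 34.5 kcal/mol, for the 2-chlorophenyl member it is 31.0 kcal/mol; the gap is 3.5 kcal/mol, and the lower barrier is the 2-chlorophenyl member's.

In free energy one finds a barrier of 31.3 kcal/mol for the methoxymethyl member and of 27.5 kcal/mol for the 2-chlorophenyl member: the two lie 3.8 kcal/mol apart, and the 2-chlorophenyl member has the lower barrier.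

Going from electronic energy to free energy, the barrier of the methoxymethyl member moves by -3.2 kcal/mol, that of the 2-chlorophenyl member by -3.5 kcal/mol; with its sign, as the 2-chlorophenyl member's barrier less the methoxymethyl member's, the gap reads -3.5 kcal/mol and then -3.8 kcal/mol: a move of 0.3 kcal/mol.

For the 189 pairs counted in this class, which 157 reactions make up, the same change of the kind of energy moves a barrier by 3.3 kcal/mol in the median and a pair's gap by 0.2 kcal/mol, sizes without sign; eight of ten gaps move by 0.5 kcal/mol or less; 73 of the pairs have a gap that is called in electronic energy: in free energy the order is kept in 64 of these, turned round in none and too close to call in 9; this pair is among those counted.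

If a further pair of this class is in question, the gap in electronic energy carries over to free energy as it is, within 0.5 kcal/mol in eight cases of ten; a barrier by itself moves by 3.3 kcal/mol in the median, at least twice as far as a gap (0.2 kcal/mol); these numbers are on the change of the kind of energy alone, not on how true the harmonic treatment is.

Here the gap moves by 0.3 kcal/mol, which is within the allowance of 0.5 kcal/mol; and the order stands: the lower barrier is the 2-chlorophenyl member's in electronic energy and in free energy.

How often such an estimate holds was counted on some computed cases of the class; for further cases it may hold less often.

Outside that comparison, on the same geometries, the more reliable ωB97M-V/def2-TZVP gives electronic barriers of 41.9 kcal/mol for the methoxymethyl member and 38.3 kcal/mol for the 2-chlorophenyl member.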